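Question: for the fragmentation of `C#C/C(N)=C(/C)C(C)=O` into `C#CC(C)=O` and `CC#CN`, say where along the path each bond changes, where the transition state lies and what the climb costs.

Start with the drawn structures, using the labelled reactant `C#[C:8]/[C:1](N)=[C:9](/C)[C:5](C)=O`. C1 and C9 are joined by a double bond. C1 carries an amino group and, through C8, a terminal ethynyl group. C9 carries a methyl group and, through C5, an acetyl group. The products are `C#[C:8][C:5](C)=O` and `C[C:9]#[C:1]N`. In them the acetyl carbon C5 is bonded to the alkyne carbon C8, and C1 and C9 are joined by a triple bond, with the amino group still on C1 and the methyl group still on C9. C5-C8 forms, C5-C9 breaks and C1-C8 breaks. The reacting atoms C8, C1, C9 and C5 make up a ring of four atoms at the transition state.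

What would one expect from these structures alone? The forecaster reasoned that a four-centre reorganisation of this kind is electronically unfavourable, so the barrier should be large. The forecaster thought that the amino group makes the step feasible, because its lone pair could stabilise C1 while C8 departs as an acetylide-like carbon. That carbon was expected to attack the carbonyl carbon C5. The forecaster argued that C5-C9 would let go only once the new bond to C8 is substantially made, and it reasoned that this amounts to a path in two stages. The forecaster judged the step to be markedly uphill, since a conjugated system would be traded for two separate alkynes, and it inferred that the transition state should therefore be late.

Now follow the calculation from the reactant end. Two conventions come in here: what follows is electronic energy at B3LYP-D3(BJ)/def2-SVP in the gas phase wherever nothing else is named, with each barrier counted from the minimum at the reactant end of the path, and by bond order is meant the Wiberg bond order in the IAO basis, by charge the IAO charge.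

The place to look at near the middle of the stretch is C8, which sits between its old partner C1 and its new partner C5, while C5 still has C9 as a neighbour. In the computed path, 49% into the stretch of the path in which the bonds change, the electronic energy at B3LYP-D3(BJ)/def2-SVP in the gas phase stands at 85.5 kcal/mol above the minimum at the reactant end of the path; C5-C8 is 1.83 Å long (bond order 0.45), C5-C9 is 1.54 Å long (0.88), C1-C8 is 1.94 Å long (0.54).

Where does the top of the path come? The transition state comes at 59% of the stretch of the path in which the bonds change. The climb to it comes out as a 92.6 kcal/mol barrier in electronic energy above the minimum at the reactant end of the path at B3LYP-D3(BJ)/def2-SVP in the gas phase. Energies on the same geometries at the second level yield a 91.9 kcal/mol barrier in electronic energy above the minimum at the reactant end of the path at ωB97M-V/def2-TZVP//B3LYP-D3(BJ)/def2-SVP in the gas phase. On the height, the blind forecast of 48.0 kcal/mol for the barrier in electronic energy above the minimum at the reactant end of the path at B3LYP-D3(BJ)/def2-SVP in the gas phase was 44.6 kcal/mol too low. As for the character of the saddle point, the blind forecast that the transition state would be late does not hold: judged by how far the bond changes have come, the transition state is central.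

Beyond the top, the bond to watch is the one that ties the acetyl carbon to C9. There, 76% into the stretch of the path in which the bonds change, the electronic energy at B3LYP-D3(BJ)/def2-SVP in the gas phase stands at 81.4 kcal/mol above the minimum at the reactant end of the path; C5-C8 is 1.53 Å long (bond order 0.92), C5-C9 is 1.75 Å long (0.58), C1-C8 is 2.50 Å long (0.02).

Do the bonds change together or one after the other? For the two bonds at C8, along the path C1-C8 and C5-C8 change together. Along the path C1-C8 changes before C5-C9. The sequence at the acetyl carbon: the blind forecast that C5-C8 would change before C5-C9 along the path holds: along the path C5-C8 changes before C5-C9. The forecast that the path would run in two stages does not hold: along the path the bonds change in one stage.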